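Look at the step as drawn, `[H]/[N:5]=[NH+:2]\[C-:7](C)O.C[CH2:1]C>>C[C:7](O)([NH:2][NH2:5])[CH:1](C)C`, and ask what sits on the reacting atoms: C7 carries a methyl group and a hydroxyl group, N2 next to it carries one hydrogen, N5 at the end of the chain carries one hydrogen, and C1 stands between two methyl groups. The class of this step gathers steps that start from two molecules, drawn from a public data set and recomputed alike, in each of which, as here, a carbon-carbon bond forms, a hydrogen-nitrogen bond forms, a carbon-hydrogen bond breaks and a nitrogen-nitrogen double bond becomes a single bond. Of a structure only the changing bonds, and which of them have an atom in common, decide on membership; 9 non-hydrogen atoms is the largest member's size. What do you have in the nitrogen partner? It is a short chain with a double bond between N5 and N2 and a single bond between N2 and C7. Its formal charges stand on neighbouring atoms, plus on N2 and minus on C7, and the molecule as a whole is neutral. And the other partner? It is propane, with C1 as its central carbon; C1 has two hydrogens, and one of them is H1. Which bonds change? Two bonds form and one breaks. C7-C1 forms and joins the two molecules at the carbon drawn with the negative charge. N5-H1 forms and C1-H1 breaks, which hands H1 from the central carbon of propane to the end nitrogen. What is new in the product? It is neutral at every atom: C7 now bears an isopropyl group through C1, and N5 ends the chain with two hydrogens. Gas phase, electronic energies, barriers from the separated molecules; the geometries come from B3LYP-D3(BJ)/def2-SVP. From B3LYP/def2-SVP to B3LYP-D3(BJ)/def2-SVP this step's barrier goes from 37.3 kcal/mol to 30.6 kcal/mol: by -6.7 kcal/mol. The class's own record, 44 steps computed alike: a median move of -5.6 kcal/mol, eight of ten from -6.8 kcal/mol to -4.4 kcal/mol: this step lies inside that span. The barrier at B3LYP-D3(BJ)/def2-SVP of a next step computed alike is estimated by its barrier at B3LYP/def2-SVP with the class's median added, give or take 1.2 kcal/mol: in the class itself that held for eight of ten or more of the steps. This step's own barriers, 37.3 kcal/mol at B3LYP/def2-SVP and 30.6 kcal/mol at B3LYP-D3(BJ)/def2-SVP, differ by 6.7 kcal/mol; once the median is added the distance is 1.1 kcal/mol (the sum: 31.7 kcal/mol): within the allowance. This step is one of the 44 steps counted.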